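In `CCC/[CH:8]=[N+:6]1\CCC(=O)[N-:4]1.[CH2:5]=[O:2]>>CCC[C@H:8]1[N:6]2CCC(=O)[N:4]2[CH2:5][O:2]1` two bonds have to be made, C8-O2 and N4-C5. C8-N6 drops to a single bond, and O2-C5 drops to a single bond as well.

The step drawn here, read from left to right, is a 1,3-dipolar cycloaddition of an azomethine imine to a carbonyl group.

What stands around the reacting atoms? Partner A is `CCC/[CH:8]=[N+:6]1\CCC(=O)[N-:4]1`, which bears N4, N6 and C8, and partner B is `[CH2:5]=[O:2]`, which bears O2 and C5. Partner A holds a five-membered ring with a carbonyl group in it. N4 carries that ring carbonyl group, N6 is bonded to N4, and C8 carries a propyl group and one hydrogen. Partner B has two hydrogens on C5 and nothing else. The new ring runs through C8, N6, N4, C5 and O2.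

Which partner hands electrons to which? The frontier orbitals of the separate partners are the place to start. The gap from the HOMO of partner B to the LUMO of partner A at B3LYP-D3(BJ)/def2-SVP, 6.0 eV, is larger than the gap from the HOMO of partner A to the LUMO of partner B at B3LYP-D3(BJ)/def2-SVP, 4.5 eV. Charges are IAO charges and bond orders are Wiberg bond orders in the IAO basis, at B3LYP-D3(BJ)/def2-SVP. Partner A has given up 0.22 e of charge at the transition state, and partner B has taken up 0.22 e of charge at the transition state. What happens on the oxygen atom of partner B? The optimised structures have O2 with a charge of -0.42 e at the reactant end of the path and O2 with a charge of -0.51 e at the transition state.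

Now the saddle point itself. How long are the two new bonds there? The structure has a single imaginary frequency of 372i cm-1 and 2.05 Å for C8-O2 and 1.89 Å for N4-C5 at the transition state. The product has C8-O2 at 1.43 Å at the product end of the path and N4-C5 at 1.46 Å.

How far has each new bond come in its bond order? C8-O2 has covered 30% of the way to its product bond order at the transition state, and N4-C5 has covered 48% of the way to its product bond order. The two drawn double bonds show a C8-N6 bond order of 1.43 and an O2-C5 bond order of 1.44.

Where between reactant and product does this point lie, and does anything interrupt the path? This is an early transition state, and the path runs in one stage.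

How high is the climb? Unless something else is named, an energy here is an electronic energy at ωB97M-V/def2-TZVP on geometries from B3LYP-D3(BJ)/def2-SVP in the gas phase and a barrier is counted from the complex of the two partners. The calculation gives a barrier of 6.8 kcal/mol at ωB97M-V/def2-TZVP//B3LYP-D3(BJ)/def2-SVP in the gas phase, in electronic energy, above the complex of the two partners.

Where does the step end? It ends with a -24.0 kcal/mol reaction energy at ωB97M-V/def2-TZVP//B3LYP-D3(BJ)/def2-SVP in the gas phase, in electronic energy, between the minima at the two ends of the path.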